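`O=[C:6]1[CH2:2][CH:4]=[CH:7][CH2:1][O:8]1>>O=[C:6]=[O:8].[CH2:2]=[CH:4][CH:7]=[CH2:1]`

`O=[C:6]1[CH2:2][C:4](c2ccc(F)cc2)=[CH:7][CH2:1][O:8]1>>O=[C:6]=[O:8].Fc1ccc([C:4](=[CH2:2])[CH:7]=[CH2:1])cc1`

The pair shown is made of two reactions of a single class: from left to right as drawn, a retro-hetero-Diels-Alder loss of carbon dioxide from a 3,6-dihydro-2-pyranone to a diene each time.

Both the hydrogen member and the 4-fluorophenyl member start from one molecule on the left-hand side, a six-membered ring with a carbonyl group and a carbon-carbon double bond in it. The ring atoms, in order, are C6, C2, C4, C7, C1 and O8; C6 carries the carbonyl oxygen, and C4-C7 is the double bond. The right-hand side of each holds two separate molecules: carbon dioxide, built from C6, O8 and the carbonyl oxygen, and a diene with the carbon chain C2, C4, C7, C1. C2-C6 breaks and C1-O8 breaks, and the ring is gone. C2-C4 rises to a double bond, C7-C1 rises to a double bond, and O8-C6 rises to a double bond, while C4-C7 drops to a single bond. The one group that changes stands on C4: a hydrogen atom in the hydrogen member, a 4-fluorophenyl group in the 4-fluorophenyl member. It sits on C4 on both sides, on a ring carbon at the left and on an inner carbon of the diene at the right. C4 is itself an atom whose bonds change, and it is next to C2, an end of the broken C2-C6 bond.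

Which member has the lower, that is the more negative, reaction energy is said only for differences above 1.0 kcal/mol; the reaction energies compared come from the single level B3LYP-D3(BJ)/def2-SVP, for the gas phase; the four numbers rest on the structures optimised at B3LYP-D3(BJ)/def2-SVP, on which the harmonic frequencies are computed at the same level; either member's reaction energy is a difference between the separate, relaxed molecules of the two sides: right-hand side less left-hand side; the conditions behind a free energy are an ideal gas at 1 atm for each molecule, and 298.15 K; both reactions split one molecule into two; the entropy gained with the new free motion enters only the free energy, with a minus sign. The hydrogen member has a reaction energy of 1.4 kcal/mol in electronic energy, the 4-fluorophenyl member one of 4.0 kcal/mol, so that the hydrogen member lies 2.6 kcal/mol lower. Taken in free energy, the reaction energy is -12.2 kcal/mol in the hydrogen member's case and -10.4 kcal/mol in the 4-fluorophenyl member's; the two differ by 1.8 kcal/mol, with the hydrogen member the lower. Subtracting the hydrogen member's reaction energy from the 4-fluorophenyl member's gives the energy of a formal exchange: the 4-fluorophenyl member's reaction forwards, the hydrogen member's backwards. From electronic energy to free energy, -13.6 kcal/mol is the shift of the hydrogen member's reaction energy and -14.4 kcal/mol that of the 4-fluorophenyl member's: the difference goes from +2.6 kcal/mol to +1.8 kcal/mol, a change of 0.8 kcal/mol. For 300 pairs from 247 reactions of the class, a reaction energy shifts by 14.4 kcal/mol in the median, a difference by 0.5 kcal/mol (sizes only); eight in ten differences change by 1.2 kcal/mol at most; of 215 pairs with a lower member in electronic energy, that member is still the lower in free energy in 176, the other one in 1, and the call is too close in 38; that count includes this pair. Given a further pair from this class, take the difference in free energy to be its value in electronic energy: within 1.2 kcal/mol of that value eight times out of ten; the lower member stays the lower in 176 of 215 pairs that can be ranked; one reaction energy alone shifts by 14.4 kcal/mol in the median, at least double the 0.5 kcal/mol of a difference; the accuracy of the harmonic treatment is not what these counts test. For this pair the rule is off by 0.8 kcal/mol, a miss within the 1.2 kcal/mol that covers eight pairs in ten; the hydrogen member stays the lower member, in electronic energy and in free energy.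

How often such an estimate holds was counted on some computed cases of the class; for further cases it may hold less often.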